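The forecaster could see the structures, the bonds that change, the level and the medium. It could see no number of the calculation. The step in question is `C[C:6](=[O:7])[O:1][CH2:2][CH2:4]c1ccccn1>>C[C:6]([OH:7])=[O:1].c1ccc([CH:4]=[CH2:2])nc1`. The step drawn here, read from left to right, is an ester pyrolysis (syn elimination of an acid from a carboxylic or carbonic ester).

What do the drawn structures hold? The oxygen O1 links the carbonyl carbon C6 to the methylene carbon C2. C2 is bonded to C4, and C4 bears H4 and a pyridine ring, joined at the ring carbon next to nitrogen. The carbonyl oxygen O7 stands on C6, which also bears a methyl group. H4-O7 forms, H4-C4 breaks and C2-O1 breaks. In the drawing, C4-C2 rises to a double bond, O1-C6 rises to a double bond and C6-O7 drops to a single bond.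

How high should the barrier be? The forecaster pictured one cyclic movement through a ring of six atoms: O7, C6, O1, C2, C4 and H4. It reasoned that O7 would act as the base toward H4. It expected C2-O1 to break with heterolytic character and positive charge to develop on C2. The forecaster argued that the primary carbon C2 would stabilize that charge poorly. The methyl group on the acyl side should leave the acetate an ordinary leaving group. The pyridine ring should stabilize the developing double bond and any negative character on C4. The ring nitrogen should slightly raise the acidity of H4. The forecaster took simple esters as its starting point and expected the ring on C4 to trim some units from their barrier.

Where should H4 stand at the saddle point? The forecaster expected H4 to be roughly midway between C4 and O7, somewhat advanced in its transfer. It guessed a forming H4-O7 bond somewhat shorter than the stretched H4-C4 bond.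

What should the whole structure look like? The forecaster judged that breaking and forming would both have gone a good way. It reasoned that the structure would strongly resemble neither end. It expected a central transition state.

How high, then, is the climb from the ester? Unless something else is named, an energy here is a free energy (harmonic, 1 M) at M06-2X/def2-TZVP on geometries from B3LYP-D3(BJ)/def2-SVP in the gas phase, and a barrier is counted from the minimum at the reactant end of the path. On the geometries optimised at B3LYP-D3(BJ)/def2-SVP, the saddle point's and those of the minima on both sides, the barrier in free energy (harmonic, 1 M) above the minimum at the reactant end of the path in the gas phase comes to 38.7 kcal/mol at B3LYP-D3(BJ)/def2-SVP, 39.6 kcal/mol at B3LYP-D3(BJ)/def2-TZVP, 47.3 kcal/mol at M06-2X/6-31G(d), 43.4 kcal/mol at ωB97M-V/def2-TZVP and 44.5 kcal/mol at M06-2X/def2-TZVP. The blind forecast of 41.0 kcal/mol for the barrier in free energy (harmonic, 1 M) above the minimum at the reactant end of the path at M06-2X/def2-TZVP//B3LYP-D3(BJ)/def2-SVP in the gas phase lies 3.5 kcal/mol under the calculated value.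

What do the end of the path and the medium add? The products come at a reaction energy in free energy (harmonic, 1 M) between the minima at the two ends of the path at M06-2X/def2-TZVP//B3LYP-D3(BJ)/def2-SVP in the gas phase that comes to 8.7 kcal/mol. Going from the gas phase to a conductor-like polarizable continuum model of acetonitrile at B3LYP-D3(BJ)/def2-SVP, in electronic energy, raises the barrier, counted from the reactant at its lowest located minimum, by 1.4 kcal/mol. Going from the gas phase to the SMD (solvation model based on density) continuum model of toluene at B3LYP-D3(BJ)/def2-SVP, in electronic energy, moves the barrier, counted from the reactant at its lowest located minimum, by 0.4 kcal/mol, which counts as about the same.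

Now the hydrogen. The new bond to oxygen ends at an H4-O7 distance of 0.98 Å at the product end of the path, and the saddle point has an H4-O7 distance of 1.19 Å at the transition state. The forecast of 1.25 Å for H4-O7 is 0.06 Å longer than the calculated value and counts as a hit. The bond to carbon starts from an H4-C4 distance of 1.10 Å at the reactant end of the path and reaches an H4-C4 distance of 1.43 Å at the transition state. The forecast of 1.35 Å for H4-C4 is 0.08 Å shorter than the calculated value and counts as a hit.

What of the carbon-oxygen bond that breaks? The optimised structures have a C2-O1 distance of 1.44 Å at the reactant end of the path and a C2-O1 distance of 1.80 Å at the transition state.

The next question needs a convention: by bond order is meant the Wiberg bond order in the IAO basis, by charge the IAO charge, at B3LYP-D3(BJ)/def2-SVP. How far has each bond come at the saddle point? The calculation has a bond order of 0.46 for H4-O7 at the transition state, a bond order of 0.36 for H4-C4 and a bond order of 0.51 for C2-O1. The bond order of C2-O1 at the transition state, 0.51, is larger than that of H4-C4, 0.36. Around the rest of the ring stand a bond order of 1.27 for C4-C2 at the transition state, a bond order of 1.43 for O1-C6 and a bond order of 1.40 for C6-O7. The migrating H4 starts with a charge of 0.14 e on H4 at the reactant end of the path and arrives at a charge of 0.30 e on H4 at the transition state.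

What remains is the look of the saddle point as a whole. H4-O7 has made 57% of its change in bond order, and H4-C4 has made 63% of its change in bond order. C2-O1 has made 44% of its change in bond order. At the transition state, C2-O1 is less advanced than H4-C4. On average the three forming and breaking bonds stand at 55% of their change in bond order at the transition state. The three changes run with a synchronicity of 0.91 at the transition state, and the path has a single stage. As to the position of the transition state on the path, the blind forecast that the transition state would be central holds: the saddle point is central.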